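`[c:3]1([Cl:7])cc(c[cH:6][c:4]1-[n:5]1[c:8]2[cH:2]cccc2n[c:1]1[CH2:9]Oc1cccc2cnccc12)F`

This molecule has a benzimidazole, a benzene ring fused to a five-membered ring holding two nitrogens, and a separate halogenated benzene ring, and a single bond from the ring nitrogen N5 to the aryl carbon C4 joins them. Here is the drawing: `[c:3]1([Cl:7])cc(c[cH:6][c:4]1-[n:5]1[c:8]2[cH:2]cccc2n[c:1]1[CH2:9]Oc1cccc2cnccc12)F`. The moving part is the bond N5-C4, and everything in these notes hangs on that axis. The step is the passage of two joined aromatic rings through a common plane. The first job is to list the neighbours on each ring. Of the four atoms beside the axis, C8 belongs to a fused ring, C1 bears a methylene carbon, C6 bears a hydrogen and C3 bears a chlorine. Fluorine sits para to C4 on the aryl ring, and the methylene carbon on C1 carries an oxygen that leads on to an isoquinoline. A neural network potential named OrbMol v2 provided both energies and geometries.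

The forecaster looked at the drawing and saw trouble on both sides of the axis, with the aryloxy-bearing methylene on one flank and the hydrogen H2 of the fused benzo ring on the other. At the start, those contacts and the poor overlap between the rings seemed to hold them close to perpendicular, and the forecaster allowed a small relaxation from a right angle, as the chlorine had no second large partner and the azole ring splayed its substituents outward. The forecaster judged this passage the easier of the two flat arrangements, with chlorine sliding past the small H2 and H6 sliding past the methylene carbon. Even then two clashes came at once, the chlorine against H2 being the harder one, while the methylene arm could rotate away. Opening angles at N5 and C4 and bending of the rings looked able to relieve part of that strain, and the overlap regained at planarity offered only a small offset. The forecast landed on a moderate barrier, well above that of an unhindered aryl azole and below that of a fully locked system.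

Time to open the output, point by point along the path. At the top of the barrier C1 faces C6 and C8 faces C3. The angle between the two ring planes reads 9° at the top of the barrier, against about 70° in the starting form and about 70° in the final form. For the twist at the start the forecast stood at 76°, about 6° too wide. At the top of the barrier the torsion C1-N5-C4-C3 comes to -175°.

Now to the contacts the forecaster named. At the top of the barrier, where C1 meets C6, H9···H6 is down to 1.81 Å. Where C8 passes C3, H2···Cl7 closes to 2.36 Å at the top of the barrier. The geometry at the axis itself comes next. The angle N5-C4-C3 is 122° in the starting form, 128° at the top of the barrier and 121° in the final form. In the starting form N5-C4 is 1.42 Å, at the top of the barrier 1.44 Å, in the final form 1.42 Å.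

A word on the method behind these numbers. The potential was built to copy ωB97M-V with def2-TZVPD. On to the energies. Barriers start from the starting form, in gas-phase electronic energy, unless said otherwise. The calculation shows a barrier of 33.0 kcal/mol in electronic energy. The path began from one starting conformer. Alongside it stands a barrier of 34.0 kcal/mol in free energy at 298 K, Grimme's treatment of low modes. For the barrier in electronic energy the guess came to 16.0 kcal/mol, 17.0 kcal/mol too low. The end lies at 0.3 kcal/mol in electronic energy against the start, which counts as level. In free energy at 298 K the end lies at 0.3 kcal/mol against the start. One last note on what the path covers. Only this passage was computed, not the one that brings C1 past C3.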